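Before any number is trusted, what can be read off the drawings? In `C[C:6]#[N+:9][CH2-:8].C[C:3](C)=[CH:2]C(F)(F)F>>C[C:6]1=[N:9][CH2:8][C:3](C)(C)[C@@H:2]1C(F)(F)F` the molecule `[CH2-:8][N+:9]#[C:6]C` carries a methyl group on C6 and a methylene end at C8, with N9 between them. The alkene `C[C:3](C)=[CH:2]C(F)(F)F` has two methyl groups on C3 and a trifluoromethyl group on C2. C6-C2 and C8-C3 form. The second reaction is `C[C:6]#[N+:9][CH2-:8].COC(=O)O[CH:2]=[C:3](C)C>>COC(=O)O[C@@H:2]1[C:6](C)=[N:9][CH2:8][C:3]1(C)C`, and its alkene `COC(=O)O[CH:2]=[C:3](C)C` keeps both methyl groups on C3 but bears a methoxycarbonyloxy group on C2, joined through an oxygen atom. The one change sits directly on C2, an atom that gains a bond.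

What should that change do? The forecaster reasoned that the three-atom partner would act as a nucleophilic dipole and would seek an alkene with a low-lying empty orbital. The trifluoromethyl group was expected to pull density out of the double bond and to shrink the orbital gap to the dipole. It should also polarize the alkene toward attack at C3. The oxygen on C2 of the other alkene was expected to donate lone-pair density into the double bond. That donation should widen the gap and should build density at C3, where the nucleophilic end would attack. The forecaster expected a clearly lower barrier for the trifluoromethyl member, and it guessed a size for the gap.

Here the level is ωB97M-V/def2-TZVP//B3LYP-D3(BJ)/def2-SVP in the gas phase, energies are told in electronic energy and a barrier is measured from the separated molecules, save where something else is named. The blind forecast that the trifluoromethyl member would have the lower barrier holds: the barrier in electronic energy above the separated molecules at ωB97M-V/def2-TZVP//B3LYP-D3(BJ)/def2-SVP in the gas phase for the trifluoromethyl member, 4.9 kcal/mol, is lower than that for the methoxycarbonyloxy member, 9.1 kcal/mol. For the size of the gap, the blind forecast of 4.0 kcal/mol for the gap by which the trifluoromethyl member would lie below the other, both barriers taken in electronic energy above the separated molecules at ωB97M-V/def2-TZVP//B3LYP-D3(BJ)/def2-SVP in the gas phase, came out 0.2 kcal/mol too small, which counts as a hit.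

With the trifluoromethyl group exchanged for the methoxycarbonyloxy group on C2, the barrier in electronic energy above the separated molecules at ωB97M-V/def2-TZVP//B3LYP-D3(BJ)/def2-SVP in the gas phase of the methoxycarbonyloxy member lies 4.2 kcal/mol above that of the trifluoromethyl member. Does that difference hang on the method? The barrier in electronic energy above the separated molecules at B3LYP-D3(BJ)/def2-SVP in the gas phase for the trifluoromethyl member, 0.8 kcal/mol, is lower than that for the methoxycarbonyloxy member, 5.8 kcal/mol.

What has to be known next is what the two transition states look like. The changed group stands on C2. The bond to examine next is C6-C2. C6-C2 at the transition state of the trifluoromethyl member, 2.45 Å, is longer than that bond at the transition state of the methoxycarbonyloxy member, 2.39 Å. And the bond that reaches C3? C8-C3 at the transition state of the methoxycarbonyloxy member, 2.48 Å, is shorter than that bond at the transition state of the trifluoromethyl member, 2.52 Å.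

Lengths alone leave open how far each bond has come. Bond orders are Wiberg bond orders in the IAO basis, at B3LYP-D3(BJ)/def2-SVP. At the transition state of the trifluoromethyl member, C8-C3 and C6-C2 are about equally far along. For the other member, at the transition state of the methoxycarbonyloxy member, C6-C2 and C8-C3 are about equally far along. How much of the change in bond order has been made? The mean share of their change in bond order that the two forming bonds have made at the transition state of the trifluoromethyl member, 22%, and that at the transition state of the methoxycarbonyloxy member, 25%, are about the same. And how evenly do the two bonds move? The synchronicity at the transition state of the methoxycarbonyloxy member, 0.99, is larger than that at the transition state of the trifluoromethyl member, 0.92. Where do these points stand on the path? The transition state is early in both members. Where does the step end? The reaction energy in electronic energy between the separate, relaxed molecules of the two sides at ωB97M-V/def2-TZVP//B3LYP-D3(BJ)/def2-SVP in the gas phase for the trifluoromethyl member, -77.4 kcal/mol, and that for the methoxycarbonyloxy member, -76.8 kcal/mol, are about the same.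

Does the C6-C2 distance at the transition state go along with the barrier here?

In this pair the lower barrier in electronic energy above the separated molecules at ωB97M-V/def2-TZVP//B3LYP-D3(BJ)/def2-SVP in the gas phase goes with the longer C6-C2 distance at the transition state.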